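`C=C[N:2]=[N+:3]=[N-:7].FC(F)(F)C[C:1]#[CH:4]>>C=C[n:2]1[n:3][n:7][cH:4][c:1]1CC(F)(F)F`

`C=C[N:2]=[N+:3]=[N-:7].CC(=O)N(C)C[C:1]#[CH:4]>>C=C[n:2]1[n:3][n:7][cH:4][c:1]1CN(C)C(C)=O`

The pair shown is made of two reactions of a single class: from left to right as drawn, a 1,3-dipolar cycloaddition of an azide to an alkyne each time.

Same in both: the left-hand side holds the azide, a chain N2, N3, N7 with a vinyl group on N2, and an alkyne with its triple bond between C1 and C4. C4 carries a hydrogen, and C1 carries a methylene carbon. The right-hand side of each reaction is one molecule with a five-membered ring. Going round that ring: N2, N3, N7, C4, C1, and back to N2. The new bonds are N2-C1 and N7-C4, the same pair in the trifluoromethyl member and the acetyl(methyl)amino member. No link between two atoms is gone: C1-C4, a triple bond on the left-hand side, and N3-N7 are both ring bonds on the right-hand side. The changed group hangs on the methylene carbon: a trifluoromethyl group in the trifluoromethyl member, and an acetyl(methyl)amino group, attached through its nitrogen, in the acetyl(methyl)amino member. On each side the group stands one atom away from C1, with the methylene carbon between them.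

Neither the level nor the medium changes: each number is a reaction energy at B3LYP-D3(BJ)/def2-SVP in the gas phase; a difference of 1.0 kcal/mol or less is too close to call; above that, the lower reaction energy is the more negative or less positive one; reactants and products keep the structures optimised at B3LYP-D3(BJ)/def2-SVP, where their harmonic frequencies are computed as well; a reaction energy is, for both members, the difference between the separate, relaxed molecules of the two sides, left-hand side subtracted from right-hand side; the conditions behind a free energy are an ideal gas at 1 atm for each molecule, and 298.15 K; two molecules end as one in both reactions: translation and rotation are given up for vibration, a loss of entropy that the free energy counts and the electronic energy does not.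

The trifluoromethyl member has a reaction energy of -72.3 kcal/mol in electronic energy, the acetyl(methyl)amino member one of -76.0 kcal/mol; the acetyl(methyl)amino member's reaction energy is the lower of the two, by 3.7 kcal/mol.

In free energy the reaction energy of the trifluoromethyl member is -54.1 kcal/mol and that of the acetyl(methyl)amino member -56.6 kcal/mol, so that the acetyl(methyl)amino member lies 2.5 kcal/mol lower.

The difference, the acetyl(methyl)amino member's reaction energy less the trifluoromethyl member's, is itself a reaction energy: that of a formal exchange, the acetyl(methyl)amino member's reaction run forwards and the trifluoromethyl member's run backwards.

The step from electronic energy to free energy changes the reaction energy of the trifluoromethyl member by +18.2 kcal/mol and that of the acetyl(methyl)amino member by +19.4 kcal/mol; with its sign, the difference is -3.7 kcal/mol before and -2.5 kcal/mol after the change, 1.2 kcal/mol apart.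

Within the class (420 counted pairs from 327 reactions), 0.4 kcal/mol is the median size of a difference's change, 18.2 kcal/mol that of a reaction energy's shift; in eight pairs out of ten the change is 0.8 kcal/mol or less; of 264 pairs with a lower member in electronic energy, that member is still the lower in free energy in 225, the other one in none, and the call is too close in 39; this pair was itself counted.

For one more pair from the class, the difference in electronic energy serves as the estimate in free energy, to within 0.8 kcal/mol eight times out of ten; in 225 of the 264 ranked pairs the lower member stays the same; single reaction energies are shifted at least twice as much, 18.2 kcal/mol against 0.4 kcal/mol in the median; what is measured is the change of the kind of energy, not the error of the harmonic treatment.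

This pair: a change of 1.2 kcal/mol in the difference, outside the 0.8 kcal/mol that covers eight pairs in ten; the acetyl(methyl)amino member stays the lower member, in electronic energy and in free energy.

How often such an estimate holds was counted on some computed cases of the class; for further cases it may hold less often.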